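`C[C:4]#[N+:5][O-:6].FC(F)(F)[N:7]=[CH2:3]>>C[C:4]1=[N:5][O:6][CH2:3][N:7]1C(F)(F)F`

`C[C:4]#[N+:5][O-:6].N#CC[N:7]=[CH2:3]>>C[C:4]1=[N:5][O:6][CH2:3][N:7]1CC#N`

Read from left to right, both reactions drawn here are of one class: each is a 1,3-dipolar cycloaddition of a nitrile oxide to an imine.

The single change between the two structures lies on N7 of the imine: the trifluoromethyl member carries a trifluoromethyl group there, the cyanomethyl member a cyanomethyl group, a methylene carbon that bears a cyano group. The nitrile oxide is the same molecule in each reaction: a methyl group on C4, a triple bond from C4 to N5, a positive formal charge on N5 and a negative one on O6. The imine has a double bond between N7 and C3, and C3 is a methylene end. Two bonds form in each reaction: C4-N7 and O6-C3. No bond breaks outright and no atom leaves. C4-N5 drops to a double bond, and N7-C3 drops to a single bond. The varied group stands directly on a reacting atom, N7, which gains a bond to C4; in neither member is it attached to C3 or to the nitrile oxide. Each product is a neutral five-membered ring running C4, N5, O6, C3, N7, with the methyl group on C4 and a methylene at C3. N7 in the ring still bears the group of its member.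

For either member a barrier is the height above the separated molecules; a gap is called only where it is larger than 1.0 kcal/mol; the kind of energy and the level stay the same throughout: electronic energy, at B3LYP-D3(BJ)/def2-SVP; no structure is optimised anew in the solvent model: the geometries are the gas-phase ones.

In the gas phase the calculation gives 5.0 kcal/mol for the trifluoromethyl member and 5.8 kcal/mol for the cyanomethyl member; at 0.8 kcal/mol apart the two are too close to call.

For the trifluoromethyl member the barrier in a conductor-like polarizable continuum model of toluene is 6.7 kcal/mol, for the cyanomethyl member it is 7.9 kcal/mol: the two lie 1.2 kcal/mol apart, and the trifluoromethyl member has the lower barrier.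

With the change of medium the trifluoromethyl member's barrier moves by +1.7 kcal/mol and the cyanomethyl member's by +2.1 kcal/mol; taken as the cyanomethyl member's barrier less the trifluoromethyl member's, the gap is +0.8 kcal/mol in the gas phase and +1.2 kcal/mol in the conductor-like model of toluene, a move of 0.4 kcal/mol.

For the 69 pairs counted in this class, which 60 reactions make up, the median size of a barrier's move is 1.3 kcal/mol, that of a gap's move 0.2 kcal/mol; 0.9 kcal/mol or less holds for eight of ten gaps; among the 58 pairs with a called gap in the gas phase the order is the same in the conductor-like model of toluene for 54, the other way round for none and too close to call for 4; the count holds this pair too.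

If a further pair of this class is in question, the gap in the gas phase stands for the gap in the conductor-like model of toluene, give or take 0.9 kcal/mol in eight cases of ten; the barriers themselves move at least twice as far: 1.3 kcal/mol in the median against 0.2 kcal/mol; none of these numbers says how accurate the continuum model is.

This pair's gap moves by 0.4 kcal/mol, within the 0.9 kcal/mol that eight of ten keep; the order of the two is too close to call in the gas phase and called in the conductor-like model of toluene, with the trifluoromethyl member the lower.

How often such an estimate holds was counted on some computed cases of the class; for further cases it may hold less often.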